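`Fc1ccc([C+]([CH:4]=[CH2:2])[CH:6]=[CH2:1])cc1>>Fc1ccc(C2=[CH:6][CH2:1][CH2:2][CH+:4]2)cc1`

`Fc1cc(F)cc([C+]([CH:4]=[CH2:2])[CH:6]=[CH2:1])c1>>Fc1cc(F)cc(C2=[CH:6][CH2:1][CH2:2][CH+:4]2)c1`

As drawn, from left to right, either reaction is a 4 pi electrocyclic ring closure of a pentadienyl cation.

The 4-fluorophenyl member and the 3,5-difluorophenyl member differ at one place, the aryl ring on the central carbon of the cation. In the 4-fluorophenyl member this ring carries one fluorine, on the ring carbon opposite the point of attachment; in the 3,5-difluorophenyl member it carries two fluorines, on the two ring carbons meta to that point. Each reactant has a formally positive, unlabelled central carbon bonded to the aryl ring and to two vinyl groups: C6 with its methylene end C1, and C4 with its methylene end C2. In both reactions one bond forms, C2-C1, between the two methylene ends, and no bond is drawn as breaking. C6-C1 drops to a single bond, and so does C2-C4. The central carbon is bonded directly to C4 and C6, and the aryl ring stands on this carbon, on neither atom of the new bond: two carbons separate the ring from C1, and two from C2. Each product contains a five-membered carbon ring bearing the aryl ring as a substituent. In that product the central carbon is double-bonded to C6, and the formal positive charge stands on C4.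

The numbers compared are barriers at B3LYP-D3(BJ)/def2-SVP in the gas phase; which barrier is the lower is said only for gaps over 1.0 kcal/mol; both kinds of energy rest on the geometries computed at B3LYP-D3(BJ)/def2-SVP, and the harmonic frequencies are computed there too; for either member a barrier is the height above the reactant at its lowest located minimum; a zero-point-corrected energy holds the electronic energy and the zero-point energy of the harmonic vibrations.

For the 4-fluorophenyl member the barrier in electronic energy is 14.9 kcal/mol, for the 3,5-difluorophenyl member it is 12.1 kcal/mol: the two lie 2.8 kcal/mol apart, and the 3,5-difluorophenyl member has the lower barrier.

In the zero-point-corrected energy, the 4-fluorophenyl member has a barrier of 14.2 kcal/mol and the 3,5-difluorophenyl member one of 11.5 kcal/mol; between the two lies a gap of 2.7 kcal/mol, the 3,5-difluorophenyl member being the lower.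

The barriers move by -0.7 kcal/mol for the 4-fluorophenyl member and by -0.6 kcal/mol for the 3,5-difluorophenyl member between electronic energy and the zero-point-corrected energy; with its sign, as the 3,5-difluorophenyl member's barrier less the 4-fluorophenyl member's, the gap reads -2.8 kcal/mol and then -2.7 kcal/mol: a move of 0.1 kcal/mol.

Taking the counted pairs of the class together, 72 pairs of 38 reactions, 0.7 kcal/mol is the median size of a barrier's move and 0.1 kcal/mol that of a gap's; eight of ten gaps move by 0.2 kcal/mol or less; 61 of the pairs have a gap that is called in electronic energy: in the zero-point-corrected energy the order is kept in 61 of these, turned round in none and too close to call in none; this pair is one of those counted.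

As for a further pair of this class, the gap in electronic energy carries over to the zero-point-corrected energy as it is, within 0.2 kcal/mol in eight cases of ten; against a gap's 0.1 kcal/mol, a barrier's own median move is 0.7 kcal/mol: twice as much or more; these numbers leave aside how near the harmonic treatment comes to the truth.

This pair's gap moves by 0.1 kcal/mol, within the allowance of 0.2 kcal/mol; and the order stands: the lower barrier is the 3,5-difluorophenyl member's in electronic energy and in the zero-point-corrected energy.

How often such an estimate holds was counted on some computed cases of the class; for further cases it may hold less often.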